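The forecaster could see the two reactants, `C=N` and `C/C=C(/C)N`, the single product `C=CC(C)(N)CN`, and the bonds that change between them. It could see no geometry of the saddle point and no energy. The labelled reaction is `[NH:6]=[CH2:2].C/[C:8](N)=[CH:7]/[CH3:3]>>C[C:8](N)([CH2:2][NH2:6])[CH:7]=[CH2:3]`. Read off the drawn structures, C8-C2 forms, H3-N6 forms and C3-H3 breaks. C8-C7 drops to a single bond, C3-C7 rises to a double bond, and C2-N6 drops to a single bond. The reacting atoms C8, C2, N6, H3, C3 and C7 make up a ring of six atoms at the transition state. In the product C8 carries a methyl group, an amino group, the new methylene carbon C2 and the vinyl group.

The forecaster reasoned that the amino lone pair pushes electron density onto C7 and leaves C8 as the poorer end of the double bond. It reasoned that the amino group would therefore give no help to the attack on C2. The forecaster judged the imine without any activating group to be a weak partner for such a hydrogen-shifting addition, so a barrier at or above that of simple reactions of this kind was expected. It thought that the basic nitrogen, as a ready acceptor of the hydrogen, would take a little off that value. The forecaster argued that a carbon-nitrogen pi bond is exchanged for a carbon-carbon sigma bond while the conjugation of the amino group with the double bond is given up, and that the small release of energy expected from this should place the transition state in the middle. For C8-C2 the forecaster expected a moderately long distance, since the mismatch at C8 and the load of groups there should keep the two carbons apart. The hydrogen was expected to sit roughly between its two partners, and the forecaster reasoned that the shortness of a finished bond between nitrogen and hydrogen should set the H3-N6 distance accordingly.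

Bond orders (Wiberg, IAO basis) and IAO charges are ours, at B3LYP-D3(BJ)/def2-SVP on the geometries of the RGD1 data set. The saddle point and the energies are that set's own: electronic energies at B3LYP-D3/TZVP in the gas phase, each side as the set optimised it, each molecule on its own. The set assigned the saddle point to this reaction with a trained classifier, and it reports no path followed from it at a DFT level.

The optimised saddle point has a C8-C2 distance of 2.41 Å at the transition state. For this carbon-carbon contact, the forecast of 2.05 Å for C8-C2 is 0.36 Å shorter than the calculated value. The hydrogen is found with an H3-N6 distance of 1.20 Å and a C3-H3 distance of 1.55 Å. The forecast of 1.40 Å for H3-N6 is 0.20 Å longer than the calculated value. The bond orders describe the same picture: the bond order of H3-N6 at the transition state, 0.58, is larger than that of C8-C2, 0.28. As shares of the change between reactant and product, C8-C2 has made 30% of its change in bond order at the transition state, H3-N6 has made 63% of its change in bond order, and C3-H3 has made 67% of its change in bond order. Averaged over the three, the three forming and breaking bonds have made 53% of their change in bond order on average. On the position of the saddle point, the blind forecast that the transition state would be central holds: this is a central transition state. The energies come next. The product side stands at a reaction energy of -12.5 kcal/mol. The way back has a reverse barrier above the product that comes to 43.0 kcal/mol. In the forward direction the calculation finds a 30.5 kcal/mol barrier above the separate reactants. Set against this number, the blind forecast of 31.0 kcal/mol for the barrier lies 0.5 kcal/mol over the calculated value and counts as a hit.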